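In `CC[C:1](C)=[N+:2]=[N-:9]` the carbon C1 carries an ethyl and a methyl group and is doubly bonded to N2, which bears the terminal nitrogen N9. The partner `[CH:5]1=[CH:4]C1` is a ring of three carbons, with a double bond between C4 and C5 and a methylene group bridging them. In the product `CC[C@:1]1(C)[N:2]=[N:9][C@@H:5]2C[C@@H:4]21` the bond C1-C4 forms and N9-C5 forms as well, so a new ring closes beside the small one that remains. The reacting atoms C1, N2, N9, C5 and C4 make a ring of five atoms at the transition state.

How high should the climb be? The forecaster reasoned that the two alkyl groups on the dipole carbon make the diazo compound a good nucleophilic partner. It reasoned that the same two groups get somewhat in the way of the new carbon-carbon bond. The forecaster thought that the bent double bond of the small ring is very reactive, so that the barrier should be small beside that of a simple open-chain alkene.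

What should the step release? The forecaster argued that two pi bonds are traded for two sigma bonds and that the small ring should relax on saturation. It expected the fused product to take a part of this back.

A convention is needed now: energies are given in electronic energy at ωB97M-V/def2-TZVP//B3LYP-D3(BJ)/def2-SVP in the gas phase, unless something else is named, and a barrier is counted from the separated molecules. For the climb to the saddle point the calculation finds a barrier in electronic energy above the separated molecules at ωB97M-V/def2-TZVP//B3LYP-D3(BJ)/def2-SVP in the gas phase that comes to 5.9 kcal/mol. On that quantity, the blind forecast of 7.0 kcal/mol for the barrier in electronic energy above the separated molecules at ωB97M-V/def2-TZVP//B3LYP-D3(BJ)/def2-SVP in the gas phase lies 1.1 kcal/mol over the calculated value and counts as a hit.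

The products side comes next, with a -69.0 kcal/mol reaction energy in electronic energy between the separate, relaxed molecules of the two sides at ωB97M-V/def2-TZVP//B3LYP-D3(BJ)/def2-SVP in the gas phase. The blind forecast of -58.0 kcal/mol for the reaction energy in electronic energy between the separate, relaxed molecules of the two sides at ωB97M-V/def2-TZVP//B3LYP-D3(BJ)/def2-SVP in the gas phase lies 11.0 kcal/mol over the calculated value.

From where else can the count start? The two molecules form a complex on their way, and from it the same saddle point shows a barrier in electronic energy above the complex of the two partners at ωB97M-V/def2-TZVP//B3LYP-D3(BJ)/def2-SVP in the gas phase that comes to 9.3 kcal/mol.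

What do other levels make of the same geometries? Side by side, the barrier in electronic energy above the separated molecules in the gas phase, always with the saddle point and the minima on both sides as optimised at B3LYP-D3(BJ)/def2-SVP, comes to 3.0 kcal/mol at B3LYP-D3(BJ)/def2-SVP, 2.3 kcal/mol at B3LYP-D3(BJ)/6-31G(d), 5.0 kcal/mol at M06-2X/6-311+G(d,p), 2.4 kcal/mol at PBE0-D3(BJ)/def2-SVP and 5.9 kcal/mol at ωB97M-V/def2-TZVP. Against the geometry's own level, in electronic energy in the gas phase, the change from B3LYP-D3(BJ)/def2-SVP to M06-2X/6-311+G(d,p)//B3LYP-D3(BJ)/def2-SVP raises the barrier, counted from the separated molecules, by 2.0 kcal/mol. For a second functional, in electronic energy in the gas phase, the change from B3LYP-D3(BJ)/def2-SVP to PBE0-D3(BJ)/def2-SVP//B3LYP-D3(BJ)/def2-SVP moves the barrier, counted from the separated molecules, by 0.5 kcal/mol, which counts as about the same.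

What does a surrounding medium do? In the polar case, going from the gas phase to the SMD (solvation model based on density) continuum model of acetonitrile at B3LYP-D3(BJ)/def2-SVP, in electronic energy, moves the barrier, counted from the separated molecules, by 0.4 kcal/mol, which counts as about the same. For the other medium, going from the gas phase to a conductor-like polarizable continuum model of toluene at B3LYP-D3(BJ)/def2-SVP, in electronic energy, moves the barrier, counted from the separated molecules, by 0.1 kcal/mol, which counts as about the same.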